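`COC(OC)[N+:9]([B-:5](Cl)(Cl)[CH2:2][CH:7]=[CH2:6])=[CH2:4]`

C6-C4 has to be made and C2-B5 has to be broken in `COC(OC)[N+:9]([B-:5](Cl)(Cl)[CH2:2][CH:7]=[CH2:6])=[CH2:4]>>COC(OC)[N:9]([B:5](Cl)Cl)[CH2:4][CH2:6][CH:7]=[CH2:2]`. As drawn, from left to right, this step is a transfer of the allyl group from boron to the imine carbon within the adduct of an allylborane with an imine, over a ring of six, giving an aminoborane. In the reactant, B5 carries a formal negative charge and four substituents: two chlorine atoms, the allyl group through its methylene carbon C2, and N9. N9 carries the formal positive charge, stands in a double bond to the methylene end C4, and bears a carbon with two methoxy groups and one hydrogen. Within the allyl group, C2 is joined to C7, and C7 is joined by a double bond to the methylene end C6. In the step, C7-C2 rises to a double bond, C6-C7 drops to a single bond and N9-C4 drops to a single bond. The product has no formal charges. Its B5 carries three substituents, the two chlorine atoms and N9, and its N9 carries B5, C4 and the methoxy-bearing carbon. C4 is now a methylene carbon between N9 and C6, C6 is a methylene carbon joined to C7, and C2 is the methylene end of the new double bond. At the saddle point, the ring of the reacting atoms B5, C2, C7, C6, C4 and N9 is a chair. A barrier is counted from the reactant at its lowest located minimum; all barriers rest on electronic energies from B3LYP-D3(BJ)/def2-SVP; a solvent model enters by single points alone, on the geometries optimised in the gas phase. This step's barrier stands at 3.1 kcal/mol in the gas phase and at 3.5 kcal/mol in a conductor-like polarizable continuum model of toluene: the change of medium shifts the barrier by +0.4 kcal/mol. Looking at all 81 counted steps of this class, the barrier shifts by a median of +1.2 kcal/mol, in eight of ten steps by +0.5 kcal/mol to +1.8 kcal/mol; this step, itself counted, lies below that span. Should a further step of the class come up, its barrier in the gas phase plus 1.2 kcal/mol stands for the one in the conductor-like model of toluene; the margin on that is 0.7 kcal/mol, the span's greatest distance from the median; the margin is on the shift alone, not on how true the continuum model is; the margin of this class is larger than half of its median shift (0.7 kcal/mol against 1.2 kcal/mol): in eight of ten counted steps the barrier shifts the same way, by +0.5 kcal/mol at one end and +1.8 kcal/mol at the other. On the present step 3.1 kcal/mol plus 1.2 kcal/mol comes out at 4.3 kcal/mol, beside 3.5 kcal/mol computed in the conductor-like model of toluene, and that leaves 0.8 kcal/mol, outside the margin; without the 1.2 kcal/mol of the rule the gap is 0.4 kcal/mol, the smaller of the two: here the 1.2 kcal/mol takes the estimate further off.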